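Reading `CC(=O)[N-:9][N+:3](C)=[CH2:8].CO[C:5]#[CH:7]>>CO[C:5]1=[CH:7][CH2:8][N:3](C)[N:9]1C(C)=O`: an acetyl group sits on N9, a methyl group on N3, a methoxy group on C5, two hydrogens on C8 and one on C7.

As drawn, from left to right, this step is a 1,3-dipolar cycloaddition of an azomethine imine to an alkyne.

The azomethine imine `CC(=O)[N-:9][N+:3](C)=[CH2:8]` has a chain of three atoms, with the formal negative charge on N9, the formal positive charge on N3 and a double bond between N3 and C8, which makes C8 a methylene end. The alkyne `CO[C:5]#[CH:7]` is terminal, with its triple bond between C5 and C7. The product `CO[C:5]1=[CH:7][CH2:8][N:3](C)[N:9]1C(C)=O` is a neutral molecule with one five-membered ring.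

Two bonds are new on the product side. C8-C7 forms, joining the methylene end of the azomethine imine to the alkyne carbon that bears hydrogen. N9-C5 forms, joining the acetyl-bearing nitrogen to the alkyne carbon that bears the methoxy group. Read round, the ring is C5, C7, C8, N3, N9.

No bond is gone outright. C8-N3 drops to a single bond, and the formal charges on N3 and N9 are gone. C7-C5 drops to a double bond, which lies inside the ring. In the product, C5 is bonded to both the methoxy oxygen and N9, while N9 is bonded to N3, C5 and the acetyl carbon.

The energies are electronic, in the gas phase; only the level of the energy changes: the geometries are those of B3LYP-D3(BJ)/def2-SVP; by reaction energy is meant the difference between the separate, relaxed molecules of the two sides. The reaction energy of this step is -70.3 kcal/mol at B3LYP-D3(BJ)/def2-SVP, -70.4 kcal/mol at ωB97M-V/def2-TZVP; the shift is -0.1 kcal/mol. Over 137 counted steps of this class, shifts run from +0.7 kcal/mol to +2.8 kcal/mol in eight cases of ten, with a median of +1.7 kcal/mol; this step is among those counted and lies under that span. On a further step of the class, its reaction energy at B3LYP-D3(BJ)/def2-SVP plus 1.7 kcal/mol stands for the one at ωB97M-V/def2-TZVP, allowing 1.1 kcal/mol, as far as that span reaches from the median; the margin tells how well the one level can stand in for the other in this class, not how accurate either is. Worked on this step, -70.3 kcal/mol plus 1.7 kcal/mol makes -68.6 kcal/mol; the value computed at ωB97M-V/def2-TZVP is -70.4 kcal/mol; the difference, 1.8 kcal/mol, is outside the margin.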